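`Clc1cccc(/[CH:7]=[CH:2]/[CH2:6][B:9](Cl)Cl)c1>>Clc1cccc([C@H:7]([B:9](Cl)Cl)[CH:2]=[CH2:6])c1`

`C[Si](C)(C)/[CH:7]=[CH:2]/[CH2:6][B:9](Cl)Cl>>C[Si](C)(C)[C@H:7]([CH:2]=[CH2:6])[B:9](Cl)Cl`

The pair shown is made of two reactions of a single class: from left to right as drawn, a 1,3-borotropic shift of an allylboron compound each time.

Both reactions have the same reacting atoms: the three-carbon chain C6, C2, C7 and the boron atom B9, which carries two chlorine atoms. On the left-hand side of each reaction stands an allylboron compound, with B9 bonded to the methylene carbon C6, C6 joined to C2 by a single bond, and C2 joined to C7 by a double bond. On the right-hand side stands its isomer, with B9 bonded to C7 and a vinyl group, made up of C2 and C6, also on C7. The B9-C7 bond is new on the right-hand side, and the B9-C6 bond is gone. C2-C7 drops to a single bond, and C6-C2 rises to a double bond. C7, an alkene carbon on the left, is a stereocentre on the right. The one changed group stands on C7, an atom whose bonds change, on both sides. In the 3-chlorophenyl member it is a benzene ring bonded to C7 through one ring carbon, with its chlorine atom further off, at the meta position. In the trimethylsilyl member it is a silicon atom bonded directly to C7 and bearing three methyl groups.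

Lower means further towards the negative; at 1.0 kcal/mol or less apart, two reaction energies are too close to call; reactants and products keep their gas-phase structures, and the solvent model is applied to these in a single-point calculation; only the medium changes; the reaction energies stay electronic and at B3LYP-D3(BJ)/def2-SVP; one definition serves both members: right-hand side less left-hand side, taken between the reactant and the product, each at its lowest located minimum.

Taken in the gas phase, the reaction energy is 6.0 kcal/mol in the 3-chlorophenyl member's case and -5.6 kcal/mol in the trimethylsilyl member's; the trimethylsilyl member's reaction energy is the lower of the two, by 11.6 kcal/mol.

The 3-chlorophenyl member has a reaction energy of 6.4 kcal/mol in a conductor-like polarizable continuum model of acetonitrile, the trimethylsilyl member one of -5.9 kcal/mol; the trimethylsilyl member's reaction energy is the lower of the two, by 12.3 kcal/mol.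

On paper, the trimethylsilyl member's reaction forwards and the 3-chlorophenyl member's backwards add up to an exchange, whose energy is the trimethylsilyl member's reaction energy less the 3-chlorophenyl member's.

Between the gas phase and the conductor-like model of acetonitrile the shifts in reaction energy are +0.4 kcal/mol for the 3-chlorophenyl member, -0.3 kcal/mol for the trimethylsilyl member; the difference between the two changes by 0.7 kcal/mol, from -11.6 kcal/mol to -12.3 kcal/mol.

Within the class (88 counted pairs from 89 reactions), this change of medium shifts a reaction energy by 0.3 kcal/mol and the difference within a pair by 0.4 kcal/mol, median sizes; in eight pairs out of ten the difference changes by at most 0.7 kcal/mol; 69 pairs can be ranked in the gas phase, and in the conductor-like model of acetonitrile the ranking is unchanged in 68, reversed in none and lost, as too close, in 1; that count includes this pair.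

Given a further pair from this class, carry the difference in the gas phase over unchanged; eight times out of ten the difference in the conductor-like model of acetonitrile lies within 0.7 kcal/mol of that; in 68 of the 69 ranked pairs the lower member stays the same; in this class one reaction energy alone shifts no more than a difference changes: 0.3 kcal/mol against 0.4 kcal/mol in the median; the counts compare one setting with the other and give no verdict on the continuum model.

Carried over unchanged, this pair's difference would be off by 0.7 kcal/mol, within the 0.7 kcal/mol allowed; and the trimethylsilyl member keeps the lower reaction energy from the gas phase to the conductor-like model of acetonitrile.

How often such an estimate holds was counted on some computed cases of the class; for further cases it may hold less often.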